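Notes on one step, for later use. Start with what sits where in `C[N:5](C)C.CC[C@H](C)[CH2:3][Cl:2]>>CC[C@H](C)[CH2:3][N+:5](C)(C)C.[Cl-:2]`. N5 carries three methyl groups. C3 is a methylene carbon holding Cl2, and the carbon next to it is stereogenic, with a methyl and an ethyl group on it. Two bonds change: N5-C3 forms and C3-Cl2 breaks. On the right, N5 has four carbons on it and a formal positive charge, and Cl2 stands alone as chloride.

As drawn, from left to right, this step is a Menshutkin reaction (an amine with an alkyl halide).

Now the forecast from the structures alone. The forecaster reasoned that N5 would approach C3 from the side opposite Cl2. It reasoned that the branched carbon beside C3 would get in the way of that approach and push the barrier up. It thought the three methyl groups on N5 would raise the barrier further. The forecaster judged chloride a moderate leaving group, which should keep the barrier on the higher side. The forecaster concluded that the barrier should sit a bit above that of a straight-chain primary chloride.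

For the energy of the whole step, the forecaster reasoned that the new pair of ions would be stabilised by the medium. The forecaster thought the groups around N5 would cost the product some stabilisation. It expected a slightly downhill reaction energy.

Conventions next: unless something else is named, an energy here is an electronic energy at ωB97M-V/def2-TZVP on geometries from B3LYP-D3(BJ)/ma-def2-SVP (with p functions on hydrogen) in a conductor-like polarizable continuum model of acetonitrile, and a barrier is counted from the separated molecules; the geometries were optimised in that medium too.

The starting point is a barrier in electronic energy above the separated molecules at ωB97M-V/def2-TZVP//B3LYP-D3(BJ)/ma-def2-SVP (with p functions on hydrogen) in a conductor-like polarizable continuum model of acetonitrile that comes to 14.8 kcal/mol. For the climb itself, the blind forecast of 25.0 kcal/mol for the barrier in electronic energy above the separated molecules at ωB97M-V/def2-TZVP//B3LYP-D3(BJ)/ma-def2-SVP (with p functions on hydrogen) in a conductor-like polarizable continuum model of acetonitrile lies 10.2 kcal/mol over the calculated value.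

Then the ladder of energy kinds. Zero-point energy is the vibrational energy that a molecule keeps even in its lowest vibrational state. With that term in place, the saddle point stands at a barrier in electronic energy with zero-point energy above the separated molecules at ωB97M-V/def2-TZVP//B3LYP-D3(BJ)/ma-def2-SVP (with p functions on hydrogen) in a conductor-like polarizable continuum model of acetonitrile that comes to 15.4 kcal/mol.

Enthalpy is the next rung, and the calculation has a barrier in enthalpy above the separated molecules at ωB97M-V/def2-TZVP//B3LYP-D3(BJ)/ma-def2-SVP (with p functions on hydrogen) in a conductor-like polarizable continuum model of acetonitrile that comes to 15.6 kcal/mol.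

Free energy comes after that, with the harmonic treatment as the first version: here we have a barrier in free energy (harmonic, 1 atm) above the separated molecules at ωB97M-V/def2-TZVP//B3LYP-D3(BJ)/ma-def2-SVP (with p functions on hydrogen) in a conductor-like polarizable continuum model of acetonitrile that comes to 26.0 kcal/mol. Going from electronic energy to free energy (harmonic, 1 atm) at B3LYP-D3(BJ)/ma-def2-SVP (with p functions on hydrogen) in a conductor-like polarizable continuum model of acetonitrile raises the barrier, counted from the separated molecules, by 11.2 kcal/mol.

Treating the low modes after Grimme gives a barrier in free energy (low modes after Grimme, 1 atm) above the separated molecules at ωB97M-V/def2-TZVP//B3LYP-D3(BJ)/ma-def2-SVP (with p functions on hydrogen) in a conductor-like polarizable continuum model of acetonitrile that comes to 27.0 kcal/mol.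

The standard state is the last switch. The harmonic route on the molar standard state gives a barrier in free energy (harmonic, 1 M) above the separated molecules at ωB97M-V/def2-TZVP//B3LYP-D3(BJ)/ma-def2-SVP (with p functions on hydrogen) in a conductor-like polarizable continuum model of acetonitrile that comes to 24.1 kcal/mol. The same standard state with the low modes after Grimme gives a barrier in free energy (low modes after Grimme, 1 M) above the separated molecules at ωB97M-V/def2-TZVP//B3LYP-D3(BJ)/ma-def2-SVP (with p functions on hydrogen) in a conductor-like polarizable continuum model of acetonitrile that comes to 25.1 kcal/mol.

Same structures, other functionals now.

On the geometries optimised at B3LYP-D3(BJ)/ma-def2-SVP (with p functions on hydrogen), the saddle point's and those of the minima on both sides, the barrier in electronic energy above the separated molecules in a conductor-like polarizable continuum model of acetonitrile comes to 7.4 kcal/mol at B3LYP-D3(BJ)/ma-def2-SVP (with p functions on hydrogen), 10.2 kcal/mol at B3LYP-D3(BJ)/def2-TZVP, 15.5 kcal/mol at M06-2X/def2-TZVP, 14.5 kcal/mol at ωB97X-D/def2-TZVP and 14.8 kcal/mol at ωB97M-V/def2-TZVP.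

Last, where the step leads. The path ends with a reaction energy of -21.0 kcal/mol in electronic energy between the minima at the two ends of the path at ωB97M-V/def2-TZVP//B3LYP-D3(BJ)/ma-def2-SVP (with p functions on hydrogen) in a conductor-like polarizable continuum model of acetonitrile. The same two minima carry a reaction energy of -25.5 kcal/mol in electronic energy between the minima at the two ends of the path at B3LYP-D3(BJ)/ma-def2-SVP (with p functions on hydrogen) in a conductor-like polarizable continuum model of acetonitrile. The separated sides show a reaction energy of -17.2 kcal/mol in electronic energy between the separate, relaxed molecules of the two sides at ωB97M-V/def2-TZVP//B3LYP-D3(BJ)/ma-def2-SVP (with p functions on hydrogen) in a conductor-like polarizable continuum model of acetonitrile. The blind forecast of -4.0 kcal/mol for the reaction energy in electronic energy between the separate, relaxed molecules of the two sides at ωB97M-V/def2-TZVP//B3LYP-D3(BJ)/ma-def2-SVP (with p functions on hydrogen) in a conductor-like polarizable continuum model of acetonitrile lies 13.2 kcal/mol over the calculated value.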